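To get from one side to the other of `C[C:7](N)([O:9]O)[CH2:2][CH3:6]>>C[C:7](N)([CH3:6])[CH2:2][O:9]O`, C7-C6 forms, C2-O9 forms, C2-C6 breaks and C7-O9 breaks. A carbon-carbon bond forms, a carbon-oxygen bond forms, a carbon-carbon bond breaks and a carbon-oxygen bond breaks: this step and the other members of its class, steps that start from one molecule, taken from two public data sets and computed anew, share this pattern of bonds. The class takes in which changing bonds share an atom and leaves out all else in a structure; in size the members go up to 10 non-hydrogen atoms. The starting molecule is a small open-chain amine that is also a hydroperoxide. C7 carries four different groups: a methyl group, an amino group, a hydroperoxy group bound through O9, and an ethyl group bound through its methylene carbon C2. The far end of that ethyl group is the methyl carbon C6. O9 is bonded to C7 and to a second oxygen, which ends in a hydrogen. The molecule is neutral, open-chain and free of multiple bonds, and as drawn C7 is a stereocentre with no configuration given. The two bonded carbons C7 and C2 trade a pair of groups: C7 gives up the hydroperoxy group and C2 gives up its methyl group. At the saddle point C7, C2, C6 and O9 form a ring of four atoms. In the product, C7 bears two methyl groups, one of them C6, and is no longer a stereocentre, while C2 is a methylene carbon bearing the hydroperoxy group through O9. Geometries from B3LYP-D3(BJ)/def2-SVP; on them electronic energies in the gas phase, barriers from the minimum at the reactant end of the path. This step's barrier reads 89.9 kcal/mol at B3LYP/def2-SVP and 89.6 kcal/mol at B3LYP-D3(BJ)/def2-SVP, a move by -0.3 kcal/mol. For that change the class's median is -0.6 kcal/mol over 95 steps computed alike; eight of ten lie between -1.2 kcal/mol and 0.0 kcal/mol; this step lies inside that span. To estimate the barrier at B3LYP-D3(BJ)/def2-SVP of a next step computed alike, take its barrier at B3LYP/def2-SVP, add the median of the class and keep 0.6 kcal/mol as allowance; eight of ten or more of the counted steps lay inside. Left as it stands, this step's 89.9 kcal/mol at B3LYP/def2-SVP lies 0.3 kcal/mol from its barrier at B3LYP-D3(BJ)/def2-SVP; once the median is added the distance is 0.3 kcal/mol (the sum: 89.3 kcal/mol): within the allowance. The 95 steps counted include this step.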